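Where on the path does this step put its saddle point? I start from the drawing: `CC[C:4]#[N+:6][CH-:7]/[C:2](C)=[N:9]/c1ccco1>>CC[c:4]1[n:6][cH:7][c:2](C)[n:9]1-c1ccco1`. As drawn, from left to right, this step is a ring closure of a C-imidoyl nitrile ylide to an imidazole.

I read the chain atom by atom. C4 carries an ethyl group and is triple-bonded to N6. N6 bears a formal positive charge and is joined to C7. C7 has one hydrogen and the formal negative charge. C7 is joined to C2, which carries a methyl group. C2 is double-bonded to N9, and N9 carries the furan ring. The furan ring is drawn alike on both sides, so I set it aside.

Now the product. It holds a five-membered ring. That ring runs C4, N6, C7, C2, N9. The drawing joins C4 to N9, so C4-N9 forms. It is the one new bond, and nothing breaks. C2-N9 drops to a single bond. C7-C2 rises to a double bond. C4-N6 starts triple and ends as a ring bond. The formal charges are gone on the right.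

That leaves me with my questions. How long is C4-N9 at the saddle point? How far has it come there? What have the chain bonds done by then? Does charge move at either of the two atoms being joined? How high is the climb, and where does the step end?

Geometry comes next. The optimised saddle point has C4-N9 at 2.60 Å at the transition state. The ring in the product closes with C4-N9 at 1.39 Å at the product end of the path.

Now the bonding. Here, by bond order is meant the Wiberg bond order in the IAO basis, by charge the IAO charge, at B3LYP-D3(BJ)/def2-SVP. C4-N9 has covered 8% of the way to its product bond order at the transition state. In numbers, I read a bond order of 0.16 for C4-N9. The chain bonds at that point stand at a bond order of 1.22 for C7-C2, a bond order of 1.55 for C2-N9 and a bond order of 2.11 for C4-N6.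

What about charge? At the nitrogen end I find -0.33 e on N9 at the reactant end of the path and -0.33 e on N9 at the transition state. At the carbon end I find 0.04 e on C4 at the reactant end of the path and 0.11 e on C4 at the transition state.

Back to my opening question. The saddle point is early.

Energy is the last thing I need. Energies are given in electronic energy at ωB97M-V/def2-TZVP//B3LYP-D3(BJ)/def2-SVP in the gas phase and a barrier is counted from the minimum at the reactant end of the path, unless something else is named. The climb comes out as a 0.4 kcal/mol barrier above the minimum at the reactant end of the path, in electronic energy at ωB97M-V/def2-TZVP//B3LYP-D3(BJ)/def2-SVP in the gas phase. The step ends with a reaction energy of -60.8 kcal/mol between the minima at the two ends of the path, in electronic energy at ωB97M-V/def2-TZVP//B3LYP-D3(BJ)/def2-SVP in the gas phase.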